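Notes to self on calibrating one cycloaddition forecast. The forecaster had the two drawn molecules, the list of bonds that change, the level and medium, and the shape words endo and s-cis. It had no energy, no length and no bond order from the calculation.

What the drawings say. The whole step is `C[C:5]([CH:8]=[CH2:1])=[CH2:2].O=C(C(F)(F)F)[CH:3]=[CH2:4]>>C[C:5]1=[CH:8][CH2:1][C@@H:3](C(=O)C(F)(F)F)[CH2:4][CH2:2]1`. To fix the names, partner A is `[CH2:1]=[CH:8][C:5](=[CH2:2])C`, which bears C1, C2, C5 and C8, and partner B is `[CH2:4]=[CH:3]C(=O)C(F)(F)F`, which bears C3 and C4. Partner A is a four-carbon chain of two double bonds with a methyl group on C5. Partner B is a vinyl group whose inner carbon C3 carries the carbonyl, and the carbonyl in turn carries the trifluoromethyl group. C1-C3 forms and C2-C4 forms. That gives the ring of the product `C[C:5]1=[CH:8][CH2:1][C@@H:3](C(=O)C(F)(F)F)[CH2:4][CH2:2]1`, where C8-C5 rises to a double bond. C1-C8 drops to a single bond, C5-C2 drops to a single bond, and C3-C4 drops to a single bond.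

Now the forecast, retold. The forecaster reasoned that the trifluoroacetyl group would make the vinyl ketone a strong taker of electrons, and it reasoned that the methyl group would make the other molecule the giver. It thought the end carbon of the vinyl group, remote from the carbonyl, would carry the bigger empty lobe. It thought the chain end next to the methyl-bearing carbon would carry the bigger filled lobe. The bond between those two carbons was expected to be the shorter one at the saddle point, and the other new bond was expected to be the longer one. The forecaster argued that with so strong a taker the saddle point should come early, and that the barrier should be low for a reaction of this type.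

On to the calculated geometry, beginning with the bond at the methyl side. The optimised saddle point has C2-C4 measuring 2.05 Å at the transition state. The forecast of 2.15 Å for C2-C4 was 0.10 Å too long, which counts as a hit. The other new bond joins the carbonyl-bearing carbon to the unsubstituted chain end. Here the structure shows C1-C3 measuring 2.73 Å. For this length, the forecast of 2.55 Å for C1-C3 was 0.18 Å too short. For reference, both distances end as ordinary single bonds, with C1-C3 measuring 1.54 Å at the product end of the path and C2-C4 measuring 1.53 Å.

How far along is the bonding at that point? A convention note before anything else: the bond orders are of Wiberg's kind, in the IAO basis and the charges are IAO charges, at B3LYP-D3(BJ)/def2-SVP. The two new contacts carry a C1-C3 bond order of 0.15 at the transition state and a C2-C4 bond order of 0.47. Put as progress, C1-C3 has made 14% of its change in bond order, and C2-C4 has made 45% of its change in bond order. The old double bonds of partner A stand at a C1-C8 bond order of 1.65 and a C5-C2 bond order of 1.43. Between them sits a C8-C5 bond order of 1.27. On average the two forming bonds stand at 30% of their change in bond order. As for where the saddle point lies on the path, the blind forecast that the transition state would be early holds: the saddle point is early.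

Charge flow between the molecules is worth keeping too: partner A has given up 0.21 e of charge at the transition state. The frontier orbitals go with it, in that the gap from the HOMO of partner A to the LUMO of partner B at B3LYP-D3(BJ)/def2-SVP, 3.7 eV, is smaller than the gap from the HOMO of partner B to the LUMO of partner A at B3LYP-D3(BJ)/def2-SVP, 7.2 eV.

Energies come at the end of these notes. Convention, said once: unless something else is named, an energy here is an electronic energy at ωB97M-V/def2-TZVP on geometries from B3LYP-D3(BJ)/def2-SVP in the gas phase, and a barrier is counted from the separated molecules. At the geometry level the split of the barrier is available, and the 16.0 kcal/mol of electronic energy to distort partner A, the 10.1 kcal/mol of electronic energy to distort partner B and the electronic interaction energy of -22.8 kcal/mol between them add up to the barrier of 3.3 kcal/mol in electronic energy above the separated molecules at B3LYP-D3(BJ)/def2-SVP in the gas phase. The overall step comes with a -47.3 kcal/mol reaction energy in electronic energy between the separate, relaxed molecules of the two sides at ωB97M-V/def2-TZVP//B3LYP-D3(BJ)/def2-SVP in the gas phase. The number I want to remember for the climb is a barrier of 11.1 kcal/mol in electronic energy above the separated molecules at ωB97M-V/def2-TZVP//B3LYP-D3(BJ)/def2-SVP in the gas phase. The blind forecast of 10.5 kcal/mol for the barrier in electronic energy above the separated molecules at ωB97M-V/def2-TZVP//B3LYP-D3(BJ)/def2-SVP in the gas phase was 0.6 kcal/mol too low, which counts as a hit.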